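A: Take `CCO[C@H:6]1[C:1](=O)[CH:8]=[C:2]1Cl>>CCO/[CH:6]=[C:2](\Cl)[CH:8]=[C:1]=O`. The bond to break is C1-C6. C1-C8 rises to a double bond, C2-C6 rises to a double bond, and C8-C2 drops to a single bond. The reactant carries a four-membered ring, and the product carries none.

B: What class of step is that?

A: The step drawn here, read from left to right, is an electrocyclic ring opening of a cyclobutenone to a vinylketene.

B: Then what is its barrier? Which of the possible numbers do we quote, and how far apart do they lie?

A: We fix the convention to begin with. What follows is electronic energy at ωB97M-V/def2-TZVP on geometries from B3LYP-D3(BJ)/def2-SVP in the gas phase wherever nothing else is named, with each barrier counted from the reactant at its lowest located minimum. The calculation finds a 23.2 kcal/mol barrier in electronic energy above the reactant at its lowest located minimum at ωB97M-V/def2-TZVP//B3LYP-D3(BJ)/def2-SVP in the gas phase.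

B: That number is bare electronic energy. What comes with zero-point energy?

A: The saddle point then has a 21.5 kcal/mol barrier in electronic energy with zero-point energy above the reactant at its lowest located minimum at ωB97M-V/def2-TZVP//B3LYP-D3(BJ)/def2-SVP in the gas phase.

B: And enthalpy?

A: Computed, that is a 21.6 kcal/mol barrier in enthalpy above the reactant at its lowest located minimum at ωB97M-V/def2-TZVP//B3LYP-D3(BJ)/def2-SVP in the gas phase.

B: And free energy?

A: The free energy of activation is the difference in Gibbs free energy between the saddle point and the reactant, the quantity that enters the rate constant of transition state theory. For this step we have a 21.4 kcal/mol barrier in free energy (harmonic, 1 atm) above the reactant at its lowest located minimum at ωB97M-V/def2-TZVP//B3LYP-D3(BJ)/def2-SVP in the gas phase.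

B: Does the treatment of the low modes move it?

A: With that treatment the step has a 21.5 kcal/mol barrier in free energy (low modes after Grimme, 1 atm) above the reactant at its lowest located minimum at ωB97M-V/def2-TZVP//B3LYP-D3(BJ)/def2-SVP in the gas phase.

B: What about the standard state?

A: The harmonic case comes to a 21.4 kcal/mol barrier in free energy (harmonic, 1 M) above the reactant at its lowest located minimum at ωB97M-V/def2-TZVP//B3LYP-D3(BJ)/def2-SVP in the gas phase, and the low-mode case comes to a 21.5 kcal/mol barrier in free energy (low modes after Grimme, 1 M) above the reactant at its lowest located minimum at ωB97M-V/def2-TZVP//B3LYP-D3(BJ)/def2-SVP in the gas phase.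

B: Now hold the geometries and change the level. What does each one give?

A: With the saddle point and the minima on both sides kept as optimised at B3LYP-D3(BJ)/def2-SVP, the barrier in electronic energy above the reactant at its lowest located minimum in the gas phase comes to 19.6 kcal/mol at B3LYP-D3(BJ)/def2-SVP, 18.2 kcal/mol at B3LYP-D3(BJ)/def2-TZVP, 22.1 kcal/mol at M06-2X/def2-TZVP, 20.7 kcal/mol at PBE0-D3(BJ)/def2-TZVP and 23.2 kcal/mol at ωB97M-V/def2-TZVP.

B: How does each compare with the level of the geometries?

A: Set against B3LYP-D3(BJ)/def2-SVP, B3LYP-D3(BJ)/def2-TZVP//B3LYP-D3(BJ)/def2-SVP lowers the barrier, counted from the reactant at its lowest located minimum, by 1.4 kcal/mol, both in electronic energy in the gas phase. Set against B3LYP-D3(BJ)/def2-SVP, PBE0-D3(BJ)/def2-TZVP//B3LYP-D3(BJ)/def2-SVP raises the barrier, counted from the reactant at its lowest located minimum, by 1.1 kcal/mol, both in electronic energy in the gas phase. Set against B3LYP-D3(BJ)/def2-SVP, M06-2X/def2-TZVP//B3LYP-D3(BJ)/def2-SVP raises the barrier, counted from the reactant at its lowest located minimum, by 2.5 kcal/mol, both in electronic energy in the gas phase.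

B: Now the solvents. What does the first pair of models do?

A: Going from the gas phase to a conductor-like polarizable continuum model of toluene at B3LYP-D3(BJ)/def2-SVP, in electronic energy, moves the barrier, counted from the reactant at its lowest located minimum, by 0.4 kcal/mol, which counts as about the same, and going from the gas phase to the SMD (solvation model based on density) continuum model of toluene at B3LYP-D3(BJ)/def2-SVP, in electronic energy, moves the barrier, counted from the reactant at its lowest located minimum, by 0.9 kcal/mol, which counts as about the same.

B: And the second pair?

A: Going from the gas phase to a conductor-like polarizable continuum model of acetonitrile at B3LYP-D3(BJ)/def2-SVP, in electronic energy, moves the barrier, counted from the reactant at its lowest located minimum, by 0.7 kcal/mol, which counts as about the same, and going from the gas phase to the SMD (solvation model based on density) continuum model of acetonitrile at B3LYP-D3(BJ)/def2-SVP, in electronic energy, raises the barrier, counted from the reactant at its lowest located minimum, by 1.1 kcal/mol.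

B: Where does the step lead?

A: The step shows a reaction energy of -3.0 kcal/mol in electronic energy between the minima at the two ends of the path at B3LYP-D3(BJ)/def2-SVP in the gas phase. It also shows a reaction energy of -1.3 kcal/mol in electronic energy between the minima at the two ends of the path at ωB97M-V/def2-TZVP//B3LYP-D3(BJ)/def2-SVP in the gas phase.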